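Which bonds change when this ketene and this alkyne combine, how high is the barrier of the step, and what margin belongs to a further reaction of its class?

In the ketene `Cc1ccc([C:1](=[O:7])[CH:3]=[C:8]=[O:10])cc1`, C1 carries a phenyl ring with a methyl group para to it, a double bond to O7 and a single bond to C3. C3 bears one hydrogen and a double bond to C8, and C8 bears a double bond to O10 and no hydrogen. In the alkyne `CO[C:6]#[CH:2]`, C6 carries a methoxy group, C2 carries one hydrogen, and a triple bond joins the two carbons. The product as drawn is `CO[c:6]1[o:7][c:1](-c2ccc(C)cc2)[cH:3][c:8](=[O:10])[cH:2]1`.

As drawn, from left to right, this step is a [4+2] cycloaddition of an alpha-oxoketene with an alkyne to a 4H-pyran-4-one.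

The ketene contributes the four-atom unit O7, C1, C3, C8, with O7 and C8 as its ends. The alkyne contributes C6 and C2. Two bonds form: O7-C6 joins the ketene's oxygen end to the carbon bearing the methoxy group, and C8-C2 joins its carbon end to the carbon bearing the hydrogen. Within the four-atom unit, O7-C1 drops to a single bond, C1-C3 rises to a double bond, and C3-C8 drops to a single bond. C6-C2 is a triple bond in the alkyne and a double bond in the product. O10 stays on C8, with a double bond drawn on both sides. No atom leaves, and no bond of the phenyl ring or the methoxy group is among these changes.

What is new in the product is a ring of six atoms with O7 as its one ring oxygen. C1 now bears O7 by a single bond beside the aryl group, C6 bears O7 beside the methoxy group, and C8 is the ring's carbonyl carbon.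

Both barriers count from the separated molecules, at B3LYP-D3(BJ)/def2-SVP, with geometries and harmonic frequencies of that level, as ideal gases at 298.15 K and 1 atm each; in this class two molecules meet at the saddle point. The Gibbs free energy of activation is the electronic barrier plus the changes in zero-point energy and thermal enthalpy, plus the entropy term, which is minus the temperature times the change in entropy. This reaction's barrier: 3.2 kcal/mol in electronic energy, 15.7 kcal/mol in free energy; the correction is +12.5 kcal/mol. The entropy term alone comes to +12.0 kcal/mol: at the saddle point two molecules move as one unit, and free motion has turned into vibration. Four in five of 239 counted reactions of the class show a correction from +11.4 kcal/mol to +13.9 kcal/mol, median +12.7 kcal/mol; here it lies inside that range. What to try on a further reaction of the class: add 12.7 kcal/mol, allow a margin of 1.3 kcal/mol; at least four cases in five stayed inside that. Here: 15.9 kcal/mol by the sum, 15.7 kcal/mol by the calculation: 0.2 kcal/mol apart, inside the margin.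

How often such an estimate holds was counted on some computed cases of the class; for further cases it may hold less often.

B3LYP-D3(BJ)/def2-SVP puts this step's electronic barrier too low: on the same geometries ωB97M-V/def2-TZVP gives 10.2 kcal/mol.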